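Which bonds have to be made and broken in `O=Cc1ccc[n:2][c:8]1[N:4]=[N+:5]=[N-:6]>>O=Cc1ccc[n:2]2[n:6][n:5][n:4][c:8]12`?

The step drawn here, read from left to right, is an azide-tetrazole ring closure.

N2-N6 has to be made, and it is the bond drawn as new on the product side; no bond between the labelled atoms is drawn as broken. On the reactant side stands a pyridine ring, with N2 as its ring nitrogen and C8 as a ring carbon bonded to it. C8 carries the azide group through N4, and the chain runs from N4 through N5 to the end atom N6. The ring carbon bonded to C8 on its other side bears a formyl group. In the azide group as drawn, N5 has a formal positive charge and N6 a formal negative charge. The product is a neutral bicyclic molecule with no formal charges. N6 is bonded to N2 there, and a five-membered tetrazole ring of N2, N6, N5, N4 and C8 closes. This ring shares N2 and C8 with the six-membered ring, and N2 has three ring neighbours. C8-N4, a single bond in the reactant, gains double-bond character in the new ring.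

Each reaction energy is taken between the reactant and the product, each at its lowest located minimum; electronic energies in the gas phase are used throughout; one set of geometries, optimised at B3LYP-D3(BJ)/def2-SVP, serves both levels. At B3LYP-D3(BJ)/def2-SVP this step's reaction energy is 2.1 kcal/mol; at ωB97M-V/def2-TZVP it is -3.6 kcal/mol: the reaction energy shifts by -5.7 kcal/mol; the reaction energy's sign turns between the two levels. Within the class, over 401 counted steps, the median shift is -5.7 kcal/mol and eight of ten fall between -6.2 kcal/mol and -5.1 kcal/mol; among those counted, this step lies inside that span. As to a further step of the class, take 5.7 kcal/mol off the value at B3LYP-D3(BJ)/def2-SVP, and the result estimates that step's reaction energy at ωB97M-V/def2-TZVP; 0.6 kcal/mol is the margin, that span's farthest reach from its median; it is the shift's spread that the margin measures: how near either level comes to the true value is another matter. Worked on this step, 2.1 kcal/mol less 5.7 kcal/mol makes -3.6 kcal/mol: the value at ωB97M-V/def2-TZVP, to the tenth.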